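In `C/[N:2]=[C:3](C1OCCO1)/[CH:8]=[C:6](/C)[O:5][C:9](C)=O>>C[N:2](/[C:3](C1OCCO1)=[CH:8]\[C:6](C)=[O:5])[C:9](C)=O`, the nitrogen N2 carries a methyl group and is doubly bonded to C3, and C3 bears a five-membered dioxolane ring, attached through the ring carbon that stands between the two ring oxygens. C3 is also linked to C8, which carries one hydrogen and is doubly bonded to C6. C6 bears a methyl group and the oxygen O5, and O5 joins C6 to the carbonyl carbon C9, which carries a methyl group and a doubly bonded oxygen of its own.

The step drawn here, read from left to right, is a 1,5-shift of an acyl group from oxygen to nitrogen.

The reactant is an open-chain imine whose carbon C3 carries an enol acetate unit, and its chain N2, C3, C8, C6, O5 runs through alternating double and single bonds as far as O5. The product is an amide at N2 and a methyl ketone at C6, the two functions linked through C3 and C8. Its nitrogen has three carbon partners: the methyl group, C3 and the acetyl carbon C9. The bond N2-C9 is new on the product side, and the bond O5-C9 is gone. C9 passes from O5 to N2 and takes its methyl group and its carbonyl oxygen with it. Along the chain, N2-C3 drops to a single bond and C3-C8 rises to a double bond. Then C8-C6 drops to a single bond and C6-O5 rises to a double bond.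

Electronic energies in the gas phase are used throughout; the geometries come from B3LYP-D3(BJ)/def2-SVP and stay the same at both levels; a reaction energy is the difference between the reactant and the product, each at its lowest located minimum.

This step's reaction energy is -10.7 kcal/mol at B3LYP-D3(BJ)/def2-SVP and -10.1 kcal/mol at ωB97M-V/def2-TZVP; the shift is +0.6 kcal/mol.

Over 156 counted steps of this class, the shift has a median of +2.6 kcal/mol, eight of ten from +0.7 kcal/mol to +3.4 kcal/mol; among those counted, this step lies under that span.

On a further step of the class, add 2.6 kcal/mol to its reaction energy at B3LYP-D3(BJ)/def2-SVP to estimate the one at ωB97M-V/def2-TZVP, with a margin of 1.9 kcal/mol (how far that span reaches from its median); the margin tells how well the one level can stand in for the other in this class, not how accurate either is; 1.9 kcal/mol of margin on a median of 2.6 kcal/mol is more than half: what carries to a further step is the direction of the shift more than its size.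

On this step: -10.7 kcal/mol plus 2.6 kcal/mol gives -8.1 kcal/mol, where ωB97M-V/def2-TZVP gives -10.1 kcal/mol; the two values lie 2.0 kcal/mol apart, outside the margin; if the 2.6 kcal/mol is left out, the gap comes to 0.6 kcal/mol, which is less: this step fares better without the rule.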